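`CC(=O)O[C:3]1=[C:10](Cl)[C:9](=[O:5])[C:2](=[O:8])[O:7]1>>CC(=O)O[C:3]([C:10](Cl)=[C:9]=[O:5])=[O:7].[C-:2]#[O+:8]`

`CC(C)[C:3]1=[C:10](Cl)[C:9](=[O:5])[C:2](=[O:8])[O:7]1>>CC(C)[C:3]([C:10](Cl)=[C:9]=[O:5])=[O:7].[C-:2]#[O+:8]`

Read from left to right, both reactions drawn here are of one class: each is a loss of carbon monoxide from a furan-2,3-dione to an alpha-oxoketene.

The two reactants differ at one position: C3 bears an acetoxy group in the acetoxy member and an isopropyl group in the isopropyl member. The acetoxy group is attached to C3 through an oxygen atom, the isopropyl group through a carbon atom. Each reactant is a five-membered ring of one oxygen and four carbons. In both members the ring runs from O7 to C3, on to C10, which carries the chlorine, then to C9, which bears the carbonyl oxygen O5, then to C2, which bears the carbonyl oxygen O8, and back to O7. C3 and C10 are joined by a double bond. In both members O7-C2 and C2-C9 break. No new bond joins atoms that were apart. Within the remaining chain, O7-C3 rises to a double bond, C10-C3 drops to a single bond and C9-C10 rises to a double bond; in the departing carbon monoxide, C2-O8 rises to a triple bond. The varied group stands on C3, where no bond breaks or forms. C3 is bonded to O7, one end of the breaking bond O7-C2, and C10 lies between C3 and C9, an end of C2-C9. The products in each member are an open-chain alpha-oxoketene, with chlorine on C10 and the varied group on C3, and carbon monoxide, which holds C2 and O8.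

The zero of both barriers is the reactant at its lowest located minimum; each structure is the one optimised in the gas phase, with the solvent model added by a single-point calculation; two barriers that lie 1.0 kcal/mol or less apart count as too close to call; electronic energy and the level B3LYP-D3(BJ)/def2-SVP apply to every barrier here. In the gas phase the barrier is 22.8 kcal/mol for the acetoxy member and 30.7 kcal/mol for the isopropyl member: the acetoxy member has the lower barrier, by 7.9 kcal/mol. In a conductor-like polarizable continuum model of toluene the calculation gives 23.9 kcal/mol for the acetoxy member and 32.6 kcal/mol for the isopropyl member: the acetoxy member has the lower barrier, by 8.7 kcal/mol. Going from the gas phase to the conductor-like model of toluene, the barrier of the acetoxy member moves by +1.1 kcal/mol, that of the isopropyl member by +1.9 kcal/mol: the gap (the isopropyl member's barrier less the acetoxy member's) goes from +7.9 kcal/mol to +8.7 kcal/mol and so moves by 0.8 kcal/mol. With 345 pairs of 238 reactions of this class counted, 1.6 kcal/mol is the median size of a barrier's move and 0.2 kcal/mol that of a gap's; eight of ten gaps move by 0.5 kcal/mol or less; where the gap is called in the gas phase, in 196 pairs, the order holds in the conductor-like model of toluene in 185, turns in none and is too close to call in 11; this pair is one of those counted. With a further pair of the class in view, the gap in the gas phase stands for the gap in the conductor-like model of toluene, give or take 0.5 kcal/mol in eight cases of ten; the barriers themselves move at least twice as far: 1.6 kcal/mol in the median against 0.2 kcal/mol; what is counted is what the change of medium does to a pair's gap, not the error of the continuum model. Worked on this pair: a move of 0.8 kcal/mol, beyond the allowance of 0.5 kcal/mol; the acetoxy member has the lower barrier in the gas phase and in the conductor-like model of toluene alike: the order holds.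

How often such an estimate holds was counted on some computed cases of the class; for further cases it may hold less often.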